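`CO[C:8]1=[CH:5][CH:9]=[CH:3]C1.C[CH:2]=[O:7]`

Let us keep one thing moving on the board and hold the rest still: the group on C8. We try six groups there, in this order: methoxy, cyano, methoxycarbonyl, ethyl, methyl and chloro. Each group sits on the five-membered ring of a diene, and every diene meets the same partner, `CC=O`. The methoxy diene is `COC1=CC=CC1`, the cyano diene is `N#CC1=CC=CC1` and the methoxycarbonyl diene is `COC(=O)C1=CC=CC1`. Then come `CCC1=CC=CC1` for ethyl, `CC1=CC=CC1` for methyl and `ClC1=CC=CC1` for chloro. We write one member out in full, with the reacting atoms labelled, and read the others from it: `CO[C:8]1=[CH:5][CH:9]=[CH:3]C1.C[CH:2]=[O:7]>>CO[C@@:8]12C[C@@H:3]([CH:9]=[CH:5]1)[O:7][C@@H:2]2C`.

Now for what all six share. The labels run the same way in every member. Two bonds form. C8-C2 joins the ring carbon that carries the group to the carbonyl carbon of the partner, and C3-O7 joins the other end of the diene to the carbonyl oxygen. No bond breaks outright. The rest is a shift of order around the ring that is closing. C5-C9, drawn single in the diene, rises to a double bond. C8-C5 drops to a single bond, C9-C3 drops to a single bond, and C2-O7 drops to a single bond. At the transition state the reacting atoms C8, C5, C9, C3, O7 and C2 form a ring of six atoms.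

Look at what the product does with the old ring. C3 and C8 become the two bridgeheads of a bicyclic frame. O7 and C2 make a new two-atom bridge between them, C5 and C9 make a second one with the double bond in it, and the unlabelled methylene carbon of the diene stays as the one-atom bridge. The partner keeps its own methyl group on C2. C8 ends up with four bonds to atoms other than hydrogen, and one of those is the bond to the varied group.

What differs, then, sits right on a reacting atom. The varied group is bonded to C8, one end of the new C8-C2 bond. The other new bond, C3-O7, grows from C3, which is linked to C8 through the methylene carbon on one side and through C5 and C9 on the other.

We can sort the six by the atom that each group puts on C8. Four attach through carbon: cyano, methoxycarbonyl, ethyl and methyl. Methoxy attaches through oxygen and chloro through chlorine. Among the four carbon-bound groups there is a second division. The cyano and methoxycarbonyl groups have a multiple bond at the attached carbon, to nitrogen in the one and to oxygen in the other, while the ethyl and methyl groups have single bonds there. All six have that ring of six atoms at the transition state, and in all six C8 takes its new bond from C2.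

That leaves the open questions. How high is the climb for each group on C8? Does the attached atom sort the barriers, or does the multiple bond? And which other quantity changes from member to member along with the barrier?

Before we write down an energy, the convention: the level is ωB97M-V/def2-TZVP//B3LYP-D3(BJ)/def2-SVP in the gas phase and the energies are given in electronic energy, unless something else is named; a barrier is counted from the separated molecules. Each member's transition state is the exo one; the endo paths are not compared here. Set the methoxy and cyano dienes side by side in the calculation: the barrier in electronic energy above the separated molecules at ωB97M-V/def2-TZVP//B3LYP-D3(BJ)/def2-SVP in the gas phase for the methoxy member, 25.7 kcal/mol, is higher than that for the cyano member, 23.0 kcal/mol. The next pair puts a group with a multiple bond at the attached carbon beside one with single bonds there: the barrier in electronic energy above the separated molecules at ωB97M-V/def2-TZVP//B3LYP-D3(BJ)/def2-SVP in the gas phase for the methoxycarbonyl member, 22.1 kcal/mol, is lower than that for the ethyl member, 23.6 kcal/mol. Then come the remaining two, one bound through carbon and one through chlorine: the barrier in electronic energy above the separated molecules at ωB97M-V/def2-TZVP//B3LYP-D3(BJ)/def2-SVP in the gas phase for the methyl member, 23.6 kcal/mol, and that for the chloro member, 22.8 kcal/mol, are about the same. The six computed barriers cover a range of 3.6 kcal/mol between the lowest and the highest value of the barrier in electronic energy above the separated molecules at ωB97M-V/def2-TZVP//B3LYP-D3(BJ)/def2-SVP in the gas phase in the series.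

Now the reaction energies, which compare the diene and its partner with the bicyclic product. In rising order of the reaction energy in electronic energy between the separate, relaxed molecules of the two sides at ωB97M-V/def2-TZVP//B3LYP-D3(BJ)/def2-SVP in the gas phase: the chloro member, -11.7 kcal/mol; the ethyl member, -10.4 kcal/mol, and the methyl member, -10.4 kcal/mol, about the same; the cyano member, -8.3 kcal/mol, and the methoxycarbonyl member, -7.9 kcal/mol, and the methoxy member, -7.5 kcal/mol, about the same.

Does the reaction energy go along with the barrier here?

Among the six members, in three of the five pairs that differ in both, the lower barrier in electronic energy above the separated molecules at ωB97M-V/def2-TZVP//B3LYP-D3(BJ)/def2-SVP in the gas phase goes with the lower reaction energy between the separate, relaxed molecules of the two sides, in the other two with the higher: the two do not go one way together; in two further pairs the barrier differs though the reaction energy does not.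

We turn now to the transition state and its two new bonds. Start with the distance on the oxygen side of the ring of six atoms. In rising order of the length of C3-O7 at the transition state: the cyano member, 1.90 Å, and the methoxycarbonyl member, 1.93 Å, about the same; the methoxy member, 1.98 Å, and the chloro member, 2.00 Å, and the ethyl member, 2.00 Å, and the methyl member, 2.00 Å, about the same. The carbon side comes member by member, in the order we began with. The optimised structures have C8-C2 at 2.01 Å at the transition state of the methoxy member, C8-C2 at 2.09 Å at the transition state of the cyano member and C8-C2 at 2.06 Å at the transition state of the methoxycarbonyl member. The remaining three have C8-C2 at 2.03 Å at the transition state of the ethyl member, C8-C2 at 2.04 Å at the transition state of the methyl member and C8-C2 at 2.04 Å at the transition state of the chloro member.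

Distances are one measure, and the bond order is the other. Bond orders are Wiberg bond orders in the IAO basis, at B3LYP-D3(BJ)/def2-SVP. With that in hand we can ask how far each new bond has come, and we begin with the oxygen-bound group. C8-C2 has made 52% of its change in bond order at the transition state of the methoxy member, and C3-O7 has made 44% of its change in bond order. The two groups with a multiple bond at the attached carbon get their own look. C8-C2 has made 48% of its change in bond order at the transition state of the cyano member, and C3-O7 has made 48% of its change in bond order. At the transition state of the cyano member, C8-C2 and C3-O7 are about equally far along. C8-C2 has made 50% of its change in bond order at the transition state of the methoxycarbonyl member, and C3-O7 has made 46% of its change in bond order. C8-C2 and C3-O7 are about equally far along at the transition state of the methoxycarbonyl member.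

One last question covers all six: where on the path does the saddle point stand? The transition state is central in all six members.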